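`O=[C:1]([N:9]=[N+:8]=[N-:4])[C:3]1(C2OCCO2)CCC1>>[N:4]#[N:8].O=[C:1]=[N:9][C:3]1(C2OCCO2)CCC1`

`O=[C:1]([N:9]=[N+:8]=[N-:4])[C:3]1(c2ccc(F)cc2)CCC1>>[N:4]#[N:8].O=[C:1]=[N:9][C:3]1(c2ccc(F)cc2)CCC1`

One class holds both reactions shown: taken from left to right as drawn, either one is a Curtius rearrangement.

Same bond changes in the 1,3-dioxolan-2-yl member and the 4-fluorophenyl member, so I write them down once. Left-hand side of each: one molecule, an acyl azide. C1 is the carbonyl carbon; it carries the oxygen, the azide chain N9, N8, N4 through N9, and C3. C3 is a carbon of a cyclobutane ring. Right-hand side of each: two molecules. One is dinitrogen, made of N4 and N8. The other is an isocyanate, with the chain of oxygen, C1 and N9 bonded to C3 through N9.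

Reading across: C3-N9 is new on the right-hand side. C3-C1 and N9-N8 are gone. C1-N9 stands on both sides, drawn single on the left-hand side and double on the right-hand side. N8-N4 is drawn double on the left-hand side and triple on the right-hand side.

The one group that changes is the one on C3. In the 1,3-dioxolan-2-yl member it is a saturated ring with two oxygens, bonded to C3 through the carbon between those oxygens. In the 4-fluorophenyl member it is a benzene ring bearing fluorine, bonded to C3 through the ring carbon opposite the fluorine. Either group stands directly on an atom whose bonds change, on the left-hand side and on the right-hand side alike.

The structures of reactants and products were optimised once, at B3LYP-D3(BJ)/def2-SVP, and their harmonic frequencies come from that level too; the level B3LYP-D3(BJ)/def2-SVP and the gas phase are common to the four reaction energies; for both members the reaction energy is taken between the separate, relaxed molecules of the two sides, right-hand side less left-hand side; lower means further towards the negative; at 1.0 kcal/mol or less apart, two reaction energies are too close to call; the conditions behind a free energy are an ideal gas at 1 atm for each molecule, and 298.15 K; where one molecule becomes two, vibration is traded for the free motion of a further molecule, and the entropy so gained puts the reaction energy in free energy below the electronic one.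

In electronic energy the 1,3-dioxolan-2-yl member shows a reaction energy of -48.7 kcal/mol, the 4-fluorophenyl member one of -43.5 kcal/mol: a difference of 5.2 kcal/mol, and the 1,3-dioxolan-2-yl member lies lower.

For the reaction energy in free energy the calculation returns -61.1 kcal/mol for the 1,3-dioxolan-2-yl member and -56.9 kcal/mol for the 4-fluorophenyl member: the 1,3-dioxolan-2-yl member is lower in reaction energy by 4.2 kcal/mol.

The difference, the 4-fluorophenyl member's reaction energy less the 1,3-dioxolan-2-yl member's, is itself a reaction energy: that of a formal exchange, the 4-fluorophenyl member's reaction run forwards and the 1,3-dioxolan-2-yl member's run backwards.

The shifts from electronic energy to free energy are -12.4 kcal/mol (the 1,3-dioxolan-2-yl member) and -13.4 kcal/mol (the 4-fluorophenyl member); that takes the difference from +5.2 kcal/mol to +4.2 kcal/mol: a change of 1.0 kcal/mol.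

The count for this class covers 297 pairs built from 203 reactions: this change of the kind of energy shifts a reaction energy by 12.7 kcal/mol and the difference within a pair by 0.4 kcal/mol, median sizes; in eight pairs out of ten the difference changes by at most 0.8 kcal/mol; of 148 pairs with a lower member in electronic energy, that member is still the lower in free energy in 126, the other one in none, and the call is too close in 22; this pair is part of that count.

For a pair of the class that was not counted, the difference in electronic energy is kept as the estimate in free energy, with 0.8 kcal/mol either way covering eight cases out of ten; in 126 of the 148 ranked pairs the lower member stays the same; the 0.4 kcal/mol of a difference compares with 12.7 kcal/mol for a reaction energy on its own: at least double; what is measured is the change of the kind of energy, not the error of the harmonic treatment.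

Held against that rule, this pair's difference changes by 1.0 kcal/mol, outside the rule's 0.8 kcal/mol; and the 1,3-dioxolan-2-yl member keeps the lower reaction energy from electronic energy to free energy.

How often such an estimate holds was counted on some computed cases of the class; for further cases it may hold less often.

On the same geometries the more reliable ωB97M-V/def2-TZVP gives electronic reaction energies of -58.1 kcal/mol for the 1,3-dioxolan-2-yl member and -53.2 kcal/mol for the 4-fluorophenyl member.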